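Exam question: for the step `CN(C)C(=O)[C:1]([O:6][CH2:8][C:9]#[CH:5])=[CH2:2]>>CN(C)C(=O)[C:1](=[O:6])[CH2:2][CH:5]=[C:9]=[CH2:8]`, name the bonds that change, then follow the path from the reactant end to the product end and state its barrier and reaction energy.

Answer: the structures come first. On the left, in `[CH:5]#[C:9][CH2:8][O:6][C:1](=[CH2:2])C(=O)N(C)C`, C1 carries three groups: the dimethylamide group through its carbonyl carbon, the methylene end C2 through a double bond, and O6 through a single bond. O6 is an ether oxygen, and its other neighbour is C8, a methylene carbon. C8 is bonded to C9, and C9 is joined by a triple bond to C5, the terminal alkyne carbon, which carries one hydrogen. The dimethylamide group sits directly on C1, next to both C2 and O6, and it stays on C1 on the right of the arrow. Read along the chain, the six atoms run C2, C1, O6, C8, C9, C5, with C2 and C5 at its two ends.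

On the right, in `[CH2:8]=[C:9]=[CH:5][CH2:2][C:1](=[O:6])C(=O)N(C)C`, C1 is double bonded to O6, C2 is a methylene group between C1 and C5, and C5, C9 and C8 make up the allene. Two bonds are drawn as made or lost: C2-C5 forms and O6-C8 breaks. The drawing also changes these: C1-O6 rises to a double bond, C8-C9 rises to a double bond, C2-C1 drops to a single bond, and C9-C5 drops to a double bond. The reacting atoms form a ring of six atoms at the transition state.

The step drawn here, read from left to right, is a propargyl Claisen-type [3,3]-sigmatropic rearrangement to an allene.

Barriers are counted from the minimum at the reactant end of the path; unless something else is named they are given in electronic energy, in the gas phase, at B3LYP-D3(BJ)/def2-SVP. Bond orders are Wiberg bond orders in the IAO basis.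

The atoms to look at are C2, C5, O6 and C8: at 3% of the stretch of the path in which the bonds change the electronic energy at B3LYP-D3(BJ)/def2-SVP in the gas phase is 12.9 kcal/mol above the minimum at the reactant end of the path, with C2-C5 at 2.61 Å (bond order 0.05), O6-C8 at 1.47 Å (0.87).

Where does the transition state lie? The transition state comes at 40% of the stretch of the path in which the bonds change.

What do C2-C5 and O6-C8 look like at the transition state? At 40% of the stretch of the path in which the bonds change the electronic energy at B3LYP-D3(BJ)/def2-SVP in the gas phase is 22.7 kcal/mol above the minimum at the reactant end of the path, with C2-C5 at 2.11 Å (bond order 0.37), O6-C8 at 1.72 Å (0.59).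

How far have the bond changes come at the transition state? Judged by how far the bond changes have come at the transition state, 37% on average (under 40% early, over 60% late), the transition state is early; the per cent of the stretch says where it lies on the way, which is another measure.

How high is the barrier? The calculation gives a barrier in electronic energy above the minimum at the reactant end of the path at B3LYP-D3(BJ)/def2-SVP in the gas phase that comes to 22.7 kcal/mol. Beside it stands a barrier in electronic energy above the minimum at the reactant end of the path at ωB97M-V/def2-TZVP//B3LYP-D3(BJ)/def2-SVP in the gas phase that comes to 27.2 kcal/mol.

Along the path the bonds change in one stage.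

C2-C5 and O6-C8 are again the bonds to read: at 76% of the stretch of the path in which the bonds change the electronic energy at B3LYP-D3(BJ)/def2-SVP in the gas phase is 0.9 kcal/mol above the minimum at the reactant end of the path, with C2-C5 at 1.68 Å (bond order 0.85), O6-C8 at 2.11 Å (0.14).

At 76% of that stretch the path is not yet at its end: the energy there lies 30.2 kcal/mol above the minimum at the product end of the path. The step has a -29.3 kcal/mol reaction energy in electronic energy between the minima at the two ends of the path at B3LYP-D3(BJ)/def2-SVP in the gas phase.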